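On seeing the two structures, the forecaster thought of a dipolar cycloaddition on a nitrogen-only dipole, closing a ring in a single step. Of the two molecules, partner A is `C/[N:2]=[N+:3](\C)[N-:4]C(C)=O`, which bears N2, N3 and N4, and partner B is `[CH2:5]=[CH:7]C`, which bears C5 and C7. Partner A carries an acetyl group on N4 and a methyl group each on N3 and N2. As drawn, N4 bears the formal negative charge and N3 the formal positive charge. Partner B has a methyl group on C7 and ends in the methylene carbon C5. The product as drawn holds a five-membered ring of three nitrogens and two carbons. The new bonds are N2-C7 and N4-C5, and N2-N3 and C7-C5 each drop to a single bond.

The forecaster reasoned that N4 would be the nucleophilic end of the dipole and that N2 would be the electrophilic end. It expected N4 to attack the terminal carbon C5 in the mistaken belief that this attack would leave developing positive character on C7, where the methyl group should stabilise it; attack by a nucleophile would instead leave negative character there. The forecaster concluded that N4-C5 should be clearly the more advanced bond and that N2-C7 should lag. The acetyl group on N4 was thought to temper the nucleophilicity, and the forecaster judged that N4-C5 would still lead.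

The forecaster then turned to the height of the barrier. It reasoned that partner B would bring no strong donor or acceptor to pair with the frontier orbitals of the dipole, so the electronic barrier should get no special help. The forecaster argued that the entropy lost on association would add to the free-energy barrier, and it judged that the reactivity of the dipole would work against that addition. The forecaster concluded that the transition state should lie early on the path, with both forming bonds long against the single bonds of the product and the dipole only modestly distorted.

The exo transition state is the structure to examine. Its geometry comes first. The optimised structure has N2-C7 measuring 2.13 Å at the transition state. The forecast of 2.40 Å for N2-C7 was 0.27 Å too long. At C5, the saddle point shows N4-C5 measuring 2.13 Å. The forecast of 2.10 Å for N4-C5 was 0.03 Å too short, which counts as a hit. The path finishes with N2-C7 measuring 1.46 Å at the product end of the path and N4-C5 measuring 1.46 Å.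

The bonding at the saddle point adds a second measure of its position. Here bond orders are Wiberg bond orders in the IAO basis and charges are IAO charges, at B3LYP-D3(BJ)/def2-SVP. The two forming bonds show an N2-C7 bond order of 0.37 at the transition state and an N4-C5 bond order of 0.35. The two drawn double bonds show an N2-N3 bond order of 1.33 and a C7-C5 bond order of 1.50. The path runs in one stage. In the calculation, N2-C7 has covered 38% of the way to its product bond order at the transition state, and N4-C5 has covered 36% of the way to its product bond order. On average the two forming bonds stand at 37% of their change in bond order. The blind forecast that the transition state would be early holds: the transition state is early.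

The energies of the step remain. Throughout this part, what follows is free energy (harmonic, 1 M) at ωB97X-D/def2-TZVP on geometries from B3LYP-D3(BJ)/def2-SVP in the gas phase wherever nothing else is named, with each barrier counted from the separated molecules. The step as a whole carries a reaction energy of -27.8 kcal/mol in free energy (harmonic, 1 M) between the separate, relaxed molecules of the two sides at ωB97X-D/def2-TZVP//B3LYP-D3(BJ)/def2-SVP in the gas phase. As for the cost of reshaping the two molecules, the electronic distortion energy of partner A at B3LYP-D3(BJ)/def2-SVP in the gas phase, 9.2 kcal/mol, and that of partner B, 8.4 kcal/mol, are about the same. Against that cost stands an electronic interaction energy of -11.5 kcal/mol between the two distorted partners at the transition state at B3LYP-D3(BJ)/def2-SVP in the gas phase. In the frontier orbitals, the gap from the HOMO of partner B to the LUMO of partner A at B3LYP-D3(BJ)/def2-SVP, 4.9 eV, is smaller than the gap from the HOMO of partner A to the LUMO of partner B at B3LYP-D3(BJ)/def2-SVP, 6.9 eV. The climb itself begins with a barrier in electronic energy above the separated molecules at B3LYP-D3(BJ)/def2-SVP in the gas phase that comes to 6.0 kcal/mol. The free-energy counterpart is a barrier in free energy (harmonic, 1 M) above the separated molecules at ωB97X-D/def2-TZVP//B3LYP-D3(BJ)/def2-SVP in the gas phase that comes to 27.3 kcal/mol. The blind forecast of 24.0 kcal/mol for the barrier in free energy (harmonic, 1 M) above the separated molecules at ωB97X-D/def2-TZVP//B3LYP-D3(BJ)/def2-SVP in the gas phase was 3.3 kcal/mol too low.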